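`[H]/N=[CH:3]\[NH:5][C:1](C)(OC)[CH2:8]C`

The bonds to be made and broken here, C8-C3, C8-C1 and C3-N5, are read off the labelled reaction `[H]/N=[CH:3]\[NH:5][C:1](C)(OC)[CH2:8]C>>[H]/[N:5]=[C:1](/C)OC.[H]/N=[CH:3]/[CH2:8]C`. Sorted by what happens to the bonds, this step stands with steps that start from one molecule, from two public data sets, recomputed alike, in which likewise a carbon-carbon bond forms, a carbon-carbon bond breaks, a carbon-nitrogen bond breaks and a carbon-nitrogen single bond becomes a double bond. The class takes in which changing bonds share an atom and leaves out all else in a structure; in size the members go up to 10 non-hydrogen atoms.

The reactant is an open-chain formamidine whose nitrogen N5 carries one hydrogen and is bonded to C1. C3 is the formamidine carbon: it bears one hydrogen, a double bond to an unlabelled imine nitrogen with a hydrogen of its own, and the single bond to N5. C1 bears no hydrogen; its four substituents are N5, a methyl group, a methoxy group and C8. C8 is the methylene carbon of an ethyl group. C8-C1 breaks and C8-C3 forms, which carries the ethyl group from C1 to C3. C3-N5 breaks, and C1-N5 rises to a double bond. At the saddle point the reacting atoms C1, N5, C3 and C8 form a ring of four atoms. Two molecules result. One is an imidate, in which C1 now bears the double bond to N5 besides the methyl and methoxy groups, and N5 bears one hydrogen. The other is the imine of propanal, in which C3 now bears the ethyl group through the new bond to C8.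

Both barriers are electronic energies in the gas phase, counted from the minimum at the reactant end of the path, on geometries from B3LYP-D3(BJ)/def2-SVP. The barrier of this step: 87.5 kcal/mol at B3LYP-D3(BJ)/def2-SVP; 92.1 kcal/mol at ωB97M-V/def2-TZVP; the move, +4.6 kcal/mol. Eight of ten of the 162 steps of its class computed alike show a move between -2.4 kcal/mol and +4.5 kcal/mol, with a median of +2.0 kcal/mol: this step lies over the upper end of that span. The class moves by +2.0 kcal/mol in the median, by less than its allowance; on a single step the median may help or not; what carries over to a next step computed alike is the barrier at B3LYP-D3(BJ)/def2-SVP plus the class's median, with an allowance of 4.4 kcal/mol, as an estimate of the barrier at ωB97M-V/def2-TZVP: eight of ten or more of the counted steps lay inside. This step's own barriers, 87.5 kcal/mol at B3LYP-D3(BJ)/def2-SVP and 92.1 kcal/mol at ωB97M-V/def2-TZVP, differ by 4.6 kcal/mol; with the median added the sum reads 89.5 kcal/mol and misses by 2.6 kcal/mol: within the allowance; the allowance is the longer of the span's two sides from the median, so a step beyond the end nearer the median can still lie within the allowance. This step belongs to the 162 steps counted.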